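`CCC/[C:8](C)=[S+:4]/[O-:6].C[C:1]#[CH:7]>>CCC[C@@:8]1(C)[S:4][O:6][CH:7]=[C:1]1C`

`C/[C:8](C1OCCO1)=[S+:4]\[O-:6].C[C:1]#[CH:7]>>C[C@:8]1(C2OCCO2)[S:4][O:6][CH:7]=[C:1]1C`

Each of the two reactions drawn here, read from left to right, is a 1,3-dipolar cycloaddition of a sulfine (a thiocarbonyl oxide) to an alkyne.

Both reactions use the same alkyne, with a methyl group on C1 and a hydrogen on C7. The working part of the sulfine is also the same: C8 is double-bonded to S4, and S4 carries O6, with a formal plus charge on S4 and a formal minus charge on O6. C8 carries a methyl group in both. Two bonds form: C8-C1 joins the sulfine carbon to the alkyne carbon with the methyl group, and O6-C7 joins the sulfine oxygen to the alkyne carbon with the hydrogen. Nothing drawn breaks outright. C8-S4 drops to a single bond, and C1-C7 goes from a triple bond to a double bond. One group is changed, and it sits directly on C8, an atom that gains a bond. The propyl member has a straight three-carbon chain there. The 1,3-dioxolan-2-yl member has a five-membered ring of three carbons and two oxygens, attached through the carbon between the two oxygens. Each product is a neutral five-membered ring of C8, S4, O6, C7 and C1, with C8 bearing its methyl group and the changed group.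

The zero of both barriers is the separated molecules; each structure is the one optimised at B3LYP-D3(BJ)/def2-SVP, whatever the level of its energy; the numbers compared are electronic energies in the gas phase; two barriers that lie 1.0 kcal/mol or less apart count as too close to call.

For the propyl member the barrier at B3LYP-D3(BJ)/def2-SVP is 18.0 kcal/mol, for the 1,3-dioxolan-2-yl member it is 16.6 kcal/mol; the gap is 1.4 kcal/mol, and the lower barrier is the 1,3-dioxolan-2-yl member's.

The barriers at ωB97M-V/def2-TZVP are 27.8 kcal/mol for the propyl member and 27.3 kcal/mol for the 1,3-dioxolan-2-yl member: the two lie 0.5 kcal/mol apart, too close to call.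

Set against B3LYP-D3(BJ)/def2-SVP, ωB97M-V/def2-TZVP moves the propyl member's barrier by +9.8 kcal/mol and the 1,3-dioxolan-2-yl member's by +10.7 kcal/mol; the gap, the 1,3-dioxolan-2-yl member's barrier less the propyl member's, goes from -1.4 kcal/mol to -0.5 kcal/mol: a move of 0.9 kcal/mol.

Taking the counted pairs of the class together, 562 pairs of 457 reactions, the same change of level moves a barrier by 10.3 kcal/mol in the median and a pair's gap by 0.5 kcal/mol, sizes without sign; eight of ten gaps move by 1.1 kcal/mol or less; 276 of the pairs have a gap that is called at B3LYP-D3(BJ)/def2-SVP: at ωB97M-V/def2-TZVP the order is kept in 214 of these, turned round in none and too close to call in 62; the count takes in this pair too.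

As for a further pair of this class, take the gap at B3LYP-D3(BJ)/def2-SVP as the estimate of the gap at ωB97M-V/def2-TZVP, usually to within 1.1 kcal/mol; a barrier by itself moves by 10.3 kcal/mol in the median, at least twice as far as a gap (0.5 kcal/mol); what is counted is what the change of level does to a pair's gap, not the error of either level.

With 0.9 kcal/mol, the move of this pair's gap lies within the allowance of 1.1 kcal/mol; the 1,3-dioxolan-2-yl member has the lower barrier at B3LYP-D3(BJ)/def2-SVP; at ωB97M-V/def2-TZVP the two are too close to call.

How often such an estimate holds was counted on some computed cases of the class; for further cases it may hold less often.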